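Notes to self on this step, as drawn: `CC(=O)[N-:3]/[N+:4](C)=[N:9]/C.CC[C:1]#[C:8]C>>CC[C:1]1=[C:8](C)[N:3](C(C)=O)[N:4](C)[N:9]1C`. As drawn, from left to right, this step is a 1,3-dipolar cycloaddition of an azimine to an alkyne.

Bonds to make: N9-C1 and N3-C8. Bonds to break outright: none as drawn. N9-N4 drops to a single bond and C1-C8 drops to a double bond, while N4-N3 is drawn single on both sides.

Now the molecules. The azimine `C/[N:9]=[N+:4](\C)[N-:3]C(C)=O` is an open chain of three nitrogens, N3, N4 and N9. N3 is one end: it carries the formal minus charge and an acetyl group. N4 is the middle atom, with the formal plus charge and a methyl group. N9 is the other end, doubly bonded to N4 and carrying a methyl group of its own. The two formal charges cancel, so the molecule is neutral overall.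

The alkyne `C[C:8]#[C:1]CC` has two different ends: C1 carries an ethyl group and C8 a methyl group. The pairing as drawn is therefore specific. N9, the methyl-bearing end of the chain, bonds to C1, the ethyl-bearing carbon. N3, the acetyl-bearing end, bonds to C8, the methyl-bearing carbon.

At the saddle point the reacting atoms C1, C8, N3, N4 and N9 form a ring of five atoms.

The product `CC[C:1]1=[C:8](C)[N:3](C(C)=O)[N:4](C)[N:9]1C` is a five-membered ring of three nitrogens and two carbons, with N9-C1 and N3-C8 as its new bonds and C1-C8 as the ring's one double bond. It has no formal charges: N3, N4 and N9 each have three single bonds and keep their acetyl or methyl groups.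

Counted from the separated molecules: electronic energies, gas phase, geometries from B3LYP-D3(BJ)/def2-SVP throughout. At B3LYP-D3(BJ)/def2-SVP this step's barrier is 6.4 kcal/mol, at ωB97M-V/def2-TZVP 12.7 kcal/mol: a move by +6.3 kcal/mol. Among the 255 steps of its class computed alike the median move is +6.0 kcal/mol; between +3.8 kcal/mol and +7.3 kcal/mol lie eight of ten: this step lies inside that span. For a next step of this class computed alike: add the class's median to the barrier at B3LYP-D3(BJ)/def2-SVP and allow for 2.2 kcal/mol: so near the sum came to the barrier at ωB97M-V/def2-TZVP in eight of ten or more of these steps. For this step the sum is 12.4 kcal/mol and the barrier at ωB97M-V/def2-TZVP 12.7 kcal/mol: 0.3 kcal/mol apart, within the allowance.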